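Start with the bonds to be made and broken in `[CH:6]#[N+:9][O-:4].CCN(C)[C:8]#[N:2]>>CCN(C)[c:8]1[o:4][n:9][cH:6][n:2]1`: C6-N2 forms, O4-C8 forms, no drawn bond breaks, and C6-N9 and N2-C8 each go from triple to double. One molecule is the parent nitrile oxide, a straight three-atom chain of C6, N9 and O4. C6 carries one hydrogen and no other group, N9 carries the formal positive charge, and O4 carries the formal negative charge. The other molecule is a cyanamide. Its cyano carbon C8 sits directly on an amine nitrogen, and that nitrogen bears one ethyl and one methyl group. N2, at the far end of the cyano group, has no substituent. What the product has new is a five-membered ring of C6, N9, O4, C8 and N2, with both formal charges gone. In that ring, C8 now bears O4 and C6 now bears N2.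

This reaction's class has a card (the numbers of one class's reactions, counted together), which rests on 33 reactions of our own computing; each is, as drawn, a 1,3-dipolar cycloaddition of a nitrile oxide to a nitrile; without exception they pair a nitrile oxide with a nitrile whose cyano group stands on a saturated carbon or an aromatic ring, a cyanoformate ester, a carbamoyl cyanide, a sulfonyl cyanide, or an N,N-disubstituted cyanamide; each holds 8 to 11 non-hydrogen atoms in all. A barrier counts from the separated molecules; all energies are electronic, at ωB97M-V/def2-TZVP//B3LYP-D3(BJ)/def2-SVP in the gas phase. On the card the middle eight tenths of the barriers run from 8.6 kcal/mol to 14.1 kcal/mol, around a median of 10.7 kcal/mol. How far the median of the others carries as an estimate, the members show: left out in turn and given it, they are missed by 1.8 kcal/mol on the mean; for 61% of them it lies within two kcal/mol. For this reaction the estimate, the median of the other members, is 10.7 kcal/mol. The calculation on this reaction itself puts the barrier at 13.9 kcal/mol. That lies inside the span of the card's middle eight tenths. The estimate stands 3.2 kcal/mol too low, which is larger than the 1.8 kcal/mol that the card errs by on the mean. At the saddle point, for C6-N2 eight of ten of the card's reactions have 1.97 Å to 2.09 Å, the card estimates 2.03 Å, and the calculation gives 1.98 Å; for O4-C8 eight of ten of the card's reactions have 2.19 Å to 2.51 Å, the card estimates 2.27 Å, and the calculation gives 2.53 Å.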